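I start with the drawing: `N#C[C:9]#[N+:1][O-:6].COC(=O)[C:3]1=[CH:2]C(=O)C=CC1=O>>COC(=O)[C@@:3]12C(=O)C=CC(=O)[C@@H:2]1[C:9](C#N)=[N:1][O:6]2`. On the left, C9 carries the cyano group and is triply bonded to N1, and N1 carries O6. N1 has a formal plus charge and O6 a formal minus charge. In the other molecule, C2 and C3 share a double bond in a six-membered ring. C3 carries the ester group, and C2 carries a hydrogen. Each of the two is also joined to a ring carbonyl carbon. On the right, C9 is bonded to C2 and O6 to C3. So two bonds form: C9-C2 and O6-C3. C2-C3 drops to a single bond, and C9-N1 drops from a triple to a double bond. The product holds a five-membered ring of C2, C3, O6, N1 and C9.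

As drawn, from left to right, this step is a 1,3-dipolar cycloaddition of a nitrile oxide to an alkene.

In the optimised transition state the reacting atoms form a ring of five atoms, and a carbonyl group conjugated with the reacting C2-C3 double bond is s-cis to that bond. How high is that saddle point? And what do I get when I quote it as another kind of energy?

I fix my convention now: the level is ωB97M-V/def2-TZVP//B3LYP-D3(BJ)/def2-SVP in the gas phase, the energies are given in electronic energy and a barrier is counted from the separated molecules, unless something else is named. The bare electronic energy comes at the start, and the calculation gives a barrier that comes to 11.1 kcal/mol above the separated molecules, in electronic energy at ωB97M-V/def2-TZVP//B3LYP-D3(BJ)/def2-SVP in the gas phase.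

I take zero-point energy next. That step yields a barrier that comes to 11.1 kcal/mol above the separated molecules, in electronic energy with zero-point energy at ωB97M-V/def2-TZVP//B3LYP-D3(BJ)/def2-SVP in the gas phase. Going from electronic energy to electronic energy with zero-point energy at B3LYP-D3(BJ)/def2-SVP in the gas phase moves the barrier, counted from the separated molecules, by 0.0 kcal/mol: the two values count as about the same.

Enthalpy is my next stop, with a barrier that comes to 10.7 kcal/mol above the separated molecules, in enthalpy at ωB97M-V/def2-TZVP//B3LYP-D3(BJ)/def2-SVP in the gas phase. Going from electronic energy to enthalpy at B3LYP-D3(BJ)/def2-SVP in the gas phase moves the barrier, counted from the separated molecules, by 0.4 kcal/mol: the two values count as about the same.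

The free energy of activation is the Gibbs free energy of the saddle point minus that of the reactants, the quantity that enters the rate constant.

I write down the harmonic case: a barrier that comes to 22.6 kcal/mol above the separated molecules, in free energy (harmonic, 1 atm) at ωB97M-V/def2-TZVP//B3LYP-D3(BJ)/def2-SVP in the gas phase. Going from electronic energy to free energy (harmonic, 1 atm) at B3LYP-D3(BJ)/def2-SVP in the gas phase raises the barrier, counted from the separated molecules, by 11.5 kcal/mol.

Now I treat the low modes differently, and I arrive at a barrier that comes to 23.3 kcal/mol above the separated molecules, in free energy (low modes after Grimme, 1 atm) at ωB97M-V/def2-TZVP//B3LYP-D3(BJ)/def2-SVP in the gas phase. Going from electronic energy to free energy (low modes after Grimme, 1 atm) at B3LYP-D3(BJ)/def2-SVP in the gas phase raises the barrier, counted from the separated molecules, by 12.2 kcal/mol.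

The standard state is the last thing I vary. The harmonic treatment now gives a barrier that comes to 20.7 kcal/mol above the separated molecules, in free energy (harmonic, 1 M) at ωB97M-V/def2-TZVP//B3LYP-D3(BJ)/def2-SVP in the gas phase. Going from electronic energy to free energy (harmonic, 1 M) at B3LYP-D3(BJ)/def2-SVP in the gas phase raises the barrier, counted from the separated molecules, by 9.6 kcal/mol. With the low modes treated as before, I reach a barrier that comes to 21.4 kcal/mol above the separated molecules, in free energy (low modes after Grimme, 1 M) at ωB97M-V/def2-TZVP//B3LYP-D3(BJ)/def2-SVP in the gas phase. Going from electronic energy to free energy (low modes after Grimme, 1 M) at B3LYP-D3(BJ)/def2-SVP in the gas phase raises the barrier, counted from the separated molecules, by 10.3 kcal/mol.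

Where does the step lead? The step shows a reaction energy of -25.1 kcal/mol between the minima at the two ends of the path, in electronic energy at B3LYP-D3(BJ)/def2-SVP in the gas phase. It also shows a reaction energy of -37.6 kcal/mol between the minima at the two ends of the path, in electronic energy at ωB97M-V/def2-TZVP//B3LYP-D3(BJ)/def2-SVP in the gas phase.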